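The methyl member: `CC(C)/[CH:6]=[S+:3]/[O-:7].C/[CH:9]=[CH:2]/C>>CC(C)[C@@H:6]1[S:3][O:7][C@H:2](C)[C@H:9]1C`. The trifluoromethoxy member: `CC(C)/[CH:6]=[S+:3]/[O-:7].C/[CH:9]=[CH:2]/OC(F)(F)F>>CC(C)[C@H:6]1[S:3][O:7][C@@H:2](OC(F)(F)F)[C@@H:9]1C`.

The pair shown is made of two reactions of a single class: from left to right as drawn, a 1,3-dipolar cycloaddition of a sulfine (a thiocarbonyl oxide) to an alkene each time.

One group separates the two reactions: where the methyl member carries a methyl group on C2, the trifluoromethoxy member carries a trifluoromethoxy group, joined to C2 through its own oxygen atom. The left-hand side of each reaction holds two molecules. One is the sulfine, a chain of C6, S3 and O7 with an isopropyl group on C6, a double bond C6-S3, a formal positive charge on S3 and a formal negative charge on O7. The other is an alkene with the double bond C9-C2, a methyl group on C9 and the varied group on C2. The right-hand side of each reaction holds one molecule, an uncharged ring of five atoms running C6, S3, O7, C2, C9 and back to C6. In both members the new bonds are C6-C9 and O7-C2. C6-S3 drops to a single bond, and C9-C2 drops to a single bond. The drawing shows no link between two atoms gone. The varied group stands on C2 on both sides, an atom whose bonds change: an alkene carbon on the left, a ring carbon bonded to O7 on the right.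

Reaction energies are ranked with their signs, the more negative being the lower, and not ranked at 1.0 kcal/mol or less apart; neither the kind of energy nor the medium changes: each number is an electronic reaction energy in the gas phase; the structures of reactants and products were optimised once, at B3LYP-D3(BJ)/def2-SVP, and both levels use them; one definition serves both members: right-hand side less left-hand side, taken between the separate, relaxed molecules of the two sides. Taken at M06-2X/def2-TZVP, the reaction energy is -38.2 kcal/mol in the methyl member's case and -41.6 kcal/mol in the trifluoromethoxy member's: the trifluoromethoxy member is lower in reaction energy by 3.4 kcal/mol. At ωB97M-V/def2-TZVP the methyl member shows a reaction energy of -37.9 kcal/mol, the trifluoromethoxy member one of -41.7 kcal/mol, so that the trifluoromethoxy member lies 3.8 kcal/mol lower. Run the trifluoromethoxy member's reaction forwards and the methyl member's backwards, on paper: the energy of that exchange is the trifluoromethoxy member's reaction energy less the methyl member's. Putting ωB97M-V/def2-TZVP in place of M06-2X/def2-TZVP shifts the methyl member's reaction energy by +0.3 kcal/mol and the trifluoromethoxy member's by -0.1 kcal/mol; the difference reads -3.4 kcal/mol at M06-2X/def2-TZVP and -3.8 kcal/mol at ωB97M-V/def2-TZVP and so changes by 0.4 kcal/mol. For this class the count runs over 480 pairs, which draw on 376 reactions: signs aside, the median is 0.6 kcal/mol for a reaction energy's shift and 0.3 kcal/mol for a difference's change, and 0.7 kcal/mol bounds the change in eight pairs out of ten; ranking is possible at M06-2X/def2-TZVP for 354 pairs: at ωB97M-V/def2-TZVP the ranking comes out the same in 334, opposite in none, too close to call in 20; this pair was itself counted. For one more pair from the class, carry the difference at M06-2X/def2-TZVP over unchanged; eight times out of ten the difference at ωB97M-V/def2-TZVP lies within 0.7 kcal/mol of that; of the 354 ranked pairs the ranking survives in 334; the 0.3 kcal/mol of a difference compares with 0.6 kcal/mol for a reaction energy on its own: at least double; the 0.7 kcal/mol reflects how the differences scatter, not how accurate either level is. This pair: a change of 0.4 kcal/mol in the difference, within the 0.7 kcal/mol that covers eight pairs in ten; the ranking is the same both times: the trifluoromethoxy member lies lower at M06-2X/def2-TZVP and at ωB97M-V/def2-TZVP.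

How often such an estimate holds was counted on some computed cases of the class; for further cases it may hold less often.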